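Which bonds change in the step `[CH2:7]=[N+:4]=[N-:2].COC(=O)[C:3](NC(C)=O)=[CH2:6]>>COC(=O)[C@@:3]1(NC(C)=O)[N:2]=[N:4][CH2:7][CH2:6]1`, and what barrier does the calculation give for it?

On the left, C3 and C6 are the two carbons of the alkene. C3 carries two groups, the nitrogen of an acetamido group and a methyl ester group, the latter joined through its carbonyl carbon, and C3 has no hydrogen. C6 is a methylene end with two hydrogens. In the other molecule, C7 is a methylene carbon double-bonded to N4, and N4 is double-bonded to N2. N4 is drawn with a formal positive charge and N2 with a formal negative charge. The step drawn here, read from left to right, is a 1,3-dipolar cycloaddition of a diazo compound to an alkene.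

The new connections pair the carbon end of the diazo compound with the methylene end of the alkene, and the outer nitrogen of the diazo compound with the substituted alkene carbon. C7-C6 forms between the two methylene carbons. N2-C3 forms between the outer nitrogen and the carbon with the two groups. Two bonds form and none breaks. C7-N4 drops to a single bond, and C6-C3 drops to a single bond. N4-N2 is drawn as a double bond on both sides of the arrow. The product carries no formal charge. Its new feature is a five-membered ring of C3, N2, N4, C7 and C6. In that ring C3 carries N2, C6, the acetamido nitrogen and the ester group, and it is drawn as a stereocentre.

On geometries from B3LYP-D3(BJ)/def2-SVP throughout: electronic energies in the gas phase, with barriers from the separated molecules. Between B3LYP-D3(BJ)/def2-SVP and B3LYP-D3(BJ)/def2-TZVP this step's barrier moves by +2.2 kcal/mol: from 4.8 kcal/mol to 7.0 kcal/mol. Of its class 633 steps are computed alike: for them that move has a median of +2.9 kcal/mol, and eight of ten lie between +2.1 kcal/mol and +4.3 kcal/mol: this step lies inside that span. For a next step of this class computed alike: add the class's median to the barrier at B3LYP-D3(BJ)/def2-SVP and allow for 1.4 kcal/mol: so near the sum came to the barrier at B3LYP-D3(BJ)/def2-TZVP in eight of ten or more of these steps. For this step too the sum came within the allowance: 7.7 kcal/mol, 0.7 kcal/mol from its barrier at B3LYP-D3(BJ)/def2-TZVP.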